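Which bonds have to be made and broken in `CC(C)(C)[C:3]1=[CH:9][S:4][C@H:8]1C>>CC(C)(C)/[C:3](=[CH:8]\C)[CH:9]=[S:4]`? S4-C8 breaks, and the ring opens. C3-C8 rises to a double bond, S4-C9 rises to a double bond, and C9-C3 drops to a single bond. C3 carries the tert-butyl group and C8 the methyl group. As drawn, from left to right, this step is a four-electron ring opening of a 2H-thiete.

Before quoting any barrier for this step, a careful reader has to ask what the number is meant to count. One saddle point can carry several numbers, each correct for what it counts. Which kind of energy is meant? Does it include vibration and heat? Which standard state applies? From which structure does the count begin? Each of these needs its own answer, taken in turn.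

What follows is electronic energy at ωB97M-V/def2-TZVP on geometries from B3LYP-D3(BJ)/def2-SVP in the gas phase, with each barrier counted from the reactant at its lowest located minimum, wherever nothing else is named. On that footing, the starting figure is a barrier of 29.8 kcal/mol above the reactant at its lowest located minimum, in electronic energy at ωB97M-V/def2-TZVP//B3LYP-D3(BJ)/def2-SVP in the gas phase.

What happens once the vibrations enter? With zero-point energy counted, the saddle point stands at a barrier of 28.5 kcal/mol above the reactant at its lowest located minimum, in electronic energy with zero-point energy at ωB97M-V/def2-TZVP//B3LYP-D3(BJ)/def2-SVP in the gas phase. As a shift, at B3LYP-D3(BJ)/def2-SVP in the gas phase, electronic energy with zero-point energy in place of electronic energy lowers the barrier, counted from the reactant at its lowest located minimum, by 1.3 kcal/mol. The next kind of energy is enthalpy, with a barrier of 28.5 kcal/mol above the reactant at its lowest located minimum, in enthalpy at ωB97M-V/def2-TZVP//B3LYP-D3(BJ)/def2-SVP in the gas phase. Seen the same way, at B3LYP-D3(BJ)/def2-SVP in the gas phase, enthalpy in place of electronic energy lowers the barrier, counted from the reactant at its lowest located minimum, by 1.3 kcal/mol.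

The quantity that enters a rate expression is the reversible work needed to bring the starting structure to the saddle point at fixed temperature and pressure. For this ring opening the calculation places a barrier of 28.4 kcal/mol above the reactant at its lowest located minimum, in free energy (harmonic, 1 atm) at ωB97M-V/def2-TZVP//B3LYP-D3(BJ)/def2-SVP in the gas phase. As a shift, at B3LYP-D3(BJ)/def2-SVP in the gas phase, free energy (harmonic, 1 atm) in place of electronic energy lowers the barrier, counted from the reactant at its lowest located minimum, by 1.4 kcal/mol.

The harmonic treatment of the low modes is itself a choice, so what does replacing it do? The treatment after Grimme brings a barrier of 28.3 kcal/mol above the reactant at its lowest located minimum, in free energy (low modes after Grimme, 1 atm) at ωB97M-V/def2-TZVP//B3LYP-D3(BJ)/def2-SVP in the gas phase. And what does the choice of standard state do? The harmonic count now comes to a barrier of 28.4 kcal/mol above the reactant at its lowest located minimum, in free energy (harmonic, 1 M) at ωB97M-V/def2-TZVP//B3LYP-D3(BJ)/def2-SVP in the gas phase. The low modes after Grimme bring a barrier of 28.3 kcal/mol above the reactant at its lowest located minimum, in free energy (low modes after Grimme, 1 M) at ωB97M-V/def2-TZVP//B3LYP-D3(BJ)/def2-SVP in the gas phase.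

One question remains: where does the count begin? A separate starting point gives a barrier of 29.8 kcal/mol above the minimum at the reactant end of the path, in electronic energy at ωB97M-V/def2-TZVP//B3LYP-D3(BJ)/def2-SVP in the gas phase.

Where does the step lead? The path ends with a 6.6 kcal/mol reaction energy between the minima at the two ends of the path, in electronic energy at ωB97M-V/def2-TZVP//B3LYP-D3(BJ)/def2-SVP in the gas phase. The calculation also shows a 0.6 kcal/mol reaction energy between the minima at the two ends of the path, in electronic energy at B3LYP-D3(BJ)/def2-SVP in the gas phase.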